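In `O=[C:9]1[O:2][CH2:4][C@@H:5]1Oc1ccccc1>>O=[C:9]=[CH:5]Oc1ccccc1.[O:2]=[CH2:4]`, the bonds that have to be broken are C5-C4 and O2-C9. As drawn, from left to right, this step is a [2+2] cycloreversion of a beta-lactone to a ketene and a carbonyl compound. The reactant, `O=[C:9]1[O:2][CH2:4][C@@H:5]1Oc1ccccc1`, is a four-membered cyclic ester with one phenoxy substituent on the ring. Its ring holds the carbonyl carbon C9, the ester oxygen O2, the methylene carbon C4 and the methine carbon C5, with C5 bonded to C9. C5 carries the phenoxy group and one hydrogen and is the stereocentre of the molecule, while C9 carries the exocyclic carbonyl oxygen. Two molecules stand on the product side. One is phenoxyketene, `O=[C:9]=[CH:5]Oc1ccccc1`, in which the carbonyl oxygen, C9 and C5 form an unbranched chain, with the phenoxy group and the hydrogen on C5. The other is formaldehyde, `[CH2:4]=[O:2]`, made of O2, C4 and the two hydrogens of C4. No bond on the product side joins two atoms that were unbonded in the reactant. C5-C9 rises to a double bond, and C4-O2 rises to a double bond. The stereocentre at C5 is gone in the ketene, where C5 has three neighbours. Electronic energies in the gas phase are used throughout; the geometries come from B3LYP-D3(BJ)/def2-SVP and stay the same at both levels; each reaction energy is taken between the separate, relaxed molecules of the two sides. From M06-2X/def2-TZVP to ωB97M-V/def2-TZVP this step's reaction energy goes from 45.0 kcal/mol to 45.8 kcal/mol: the reaction energy shifts by +0.8 kcal/mol. In this class, with 167 steps counted, the median shift is +1.6 kcal/mol, with eight of ten between +1.0 kcal/mol and +2.1 kcal/mol; this step is among those counted and lies under that span. For a further step in this class, the reaction energy at ωB97M-V/def2-TZVP is estimated as the one at M06-2X/def2-TZVP plus 1.6 kcal/mol, with a margin of 0.6 kcal/mol, as far as that span reaches from the median; the margin is on the shift between the two levels alone, not on how accurate either level is. Applied to this step, the rule turns 45.0 kcal/mol into 46.6 kcal/mol (plus 1.6 kcal/mol); the value computed at ωB97M-V/def2-TZVP is 45.8 kcal/mol; the two values lie 0.8 kcal/mol apart, outside the margin; taken over unchanged, the value at M06-2X/def2-TZVP would lie just as far, 0.8 kcal/mol, from the one at ωB97M-V/def2-TZVP.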